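Question: for the fragmentation `[H]/[N:2]=[CH:4]/[C:7](/C(C)=C/C)=[CH2:3]>>[NH2+:2]=[CH-:4].C/C=C(\C)[C:7]#[CH:3]`, how high is the barrier, and how does the number differ from one level of theory to the next?

Answer. Start with the bonds. N2-H3 forms, while C7-C4 breaks and C3-H3 breaks. In the reactant `[H]/[N:2]=[CH:4]/[C:7](/C(C)=C/C)=[CH2:3]` the imine carbon C4 is attached to C7, and C7 carries the terminal methylene carbon C3 by a double bond. H3 is one of the two hydrogens on C3. It passes to N2, which already bears one hydrogen. Once C4 has left C7 and H3 has left C3, the pair C7 and C3 is drawn with a triple bond in the enyne `[CH:3]#[C:7]/C(C)=C/C`. The other fragment is `[CH-:4]=[NH2+:2]`, drawn with a positive formal charge on N2 and a negative one on C4. The methyl-substituted double bond on C7 is drawn the same on both sides of the arrow and takes no part.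

One molecule thus splits into two, and one of the two is drawn with separated charges. How high is the saddle point, and where does the product end of the path lie?

A convention is needed for the energies: barriers are counted from the minimum at the reactant end of the path; unless something else is named they are given in electronic energy, in the gas phase, at B3LYP-D3(BJ)/def2-SVP. That level is also the one at which the saddle point and the minima on both sides of it were optimised; every other level below is a single point on those structures. At the geometry's own level the calculation finds an 85.5 kcal/mol barrier in electronic energy above the minimum at the reactant end of the path at B3LYP-D3(BJ)/def2-SVP in the gas phase. The product end of the path corresponds to a reaction energy in electronic energy between the minima at the two ends of the path at B3LYP-D3(BJ)/def2-SVP in the gas phase that comes to 72.6 kcal/mol.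

What do the other levels give? Take the version lacking the dispersion term next, in the same basis set. Here the step has an 84.9 kcal/mol barrier in electronic energy above the minimum at the reactant end of the path at B3LYP/def2-SVP//B3LYP-D3(BJ)/def2-SVP in the gas phase, and set against B3LYP-D3(BJ)/def2-SVP, B3LYP/def2-SVP//B3LYP-D3(BJ)/def2-SVP moves the barrier, counted from the minimum at the reactant end of the path, by 0.6 kcal/mol, which counts as about the same, both in electronic energy in the gas phase. The energy change of the step is a reaction energy in electronic energy between the minima at the two ends of the path at B3LYP/def2-SVP//B3LYP-D3(BJ)/def2-SVP in the gas phase that comes to 70.3 kcal/mol.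

Next come the two levels in the triple-zeta basis set. One of them yields an 85.8 kcal/mol barrier in electronic energy above the minimum at the reactant end of the path at M06-2X/def2-TZVP//B3LYP-D3(BJ)/def2-SVP in the gas phase. As for the shift, set against B3LYP-D3(BJ)/def2-SVP, M06-2X/def2-TZVP//B3LYP-D3(BJ)/def2-SVP moves the barrier, counted from the minimum at the reactant end of the path, by 0.3 kcal/mol, which counts as about the same, both in electronic energy in the gas phase. With it goes a reaction energy in electronic energy between the minima at the two ends of the path at M06-2X/def2-TZVP//B3LYP-D3(BJ)/def2-SVP in the gas phase that comes to 69.2 kcal/mol.

The remaining level assigns the step an 86.3 kcal/mol barrier in electronic energy above the minimum at the reactant end of the path at ωB97M-V/def2-TZVP//B3LYP-D3(BJ)/def2-SVP in the gas phase. It comes with a reaction energy in electronic energy between the minima at the two ends of the path at ωB97M-V/def2-TZVP//B3LYP-D3(BJ)/def2-SVP in the gas phase that comes to 69.4 kcal/mol. For the barrier, set against B3LYP-D3(BJ)/def2-SVP, ωB97M-V/def2-TZVP//B3LYP-D3(BJ)/def2-SVP moves the barrier, counted from the minimum at the reactant end of the path, by 0.8 kcal/mol, which counts as about the same, both in electronic energy in the gas phase.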